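`C[Se@:9](=[O:6])[CH2:7][CH2:5]CC#N`

As drawn, the selenium Se9 of the reactant `C[Se@:9](=[O:6])[CH2:7][CH2:5]CC#N` carries a methyl group, the doubly bonded oxygen O6 and the methylene carbon C7, and C7 is joined to C5, another methylene carbon, which bears H5 and a cyanomethyl group: `C[Se@:9](=[O:6])[CH2:7][CH2:5]CC#N>>C[Se:9][OH:6].N#CC[CH:5]=[CH2:7]`. The step drawn here, read from left to right, is a selenoxide syn elimination. H5 passes from C5 to O6: H5-O6 forms and H5-C5 breaks. In the same step C7-Se9 breaks, which parts Se9 from the carbon chain. C5-C7 rises to a double bond, and Se9-O6 drops to a single bond. One product, `C[Se:9][OH:6]`, has selenium bonded to a methyl group and to O6, with the former H5 on O6. The other, `[CH2:7]=[CH:5]CC#N`, is a terminal alkene in which C7 is the methylene end and C5 bears the cyanomethyl group. Barriers are told in electronic energy, at B3LYP-D3(BJ)/def2-SVP; every structure stays as optimised in the gas phase; a solvent model changes the energy alone; as its zero a barrier has the reactant at its lowest located minimum. For this step a barrier of 19.9 kcal/mol in the gas phase stands beside one of 21.8 kcal/mol in a conductor-like polarizable continuum model of acetonitrile; the shift with the change of medium is +1.9 kcal/mol. Across the 134 steps counted in this class, the shifts centre on a median of +2.1 kcal/mol, with eight of ten inside +0.8 kcal/mol to +3.0 kcal/mol; this step, itself counted, lies within that span. If a further step of this class is in question, add 2.1 kcal/mol to its barrier in the gas phase to estimate the one in the conductor-like model of acetonitrile; the margin that goes with the estimate is 1.3 kcal/mol, the farthest that the span runs from its median; that margin is on the change of medium alone; with 1.3 kcal/mol of margin on 2.1 kcal/mol, eight cases of ten share the sign of the shift, while its size runs from +0.8 kcal/mol to +3.0 kcal/mol. For the step at hand, 19.9 kcal/mol plus 2.1 kcal/mol gives 22.0 kcal/mol; in the conductor-like model of acetonitrile the calculation finds 21.8 kcal/mol, and that leaves 0.2 kcal/mol, inside the margin; without the 2.1 kcal/mol of the rule the gap is 1.9 kcal/mol. With the geometries unchanged, a better level, ωB97M-V/def2-TZVP, gives this step a gas-phase barrier of 27.2 kcal/mol.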